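The question is which bonds change when `[O-:4][N+:8]#[C:6]Cl` adds to `[CH2:2]=[C:5](SC)C(=O)OC` to give `COC(=O)[C@]1(SC)CC(Cl)=NO1`, where the transition state lies, and in what order the new bonds change.

The bonds change in a ring of five reacting atoms: C6, N8 and O4 from one molecule, C5 and C2 from the other. In `Cl[C:6]#[N+:8][O-:4]`, C6 carries the chlorine and is joined by a triple bond to N8. N8 carries a formal positive charge and is bonded to O4, which carries a formal negative charge. In `COC(=O)[C:5](SC)=[CH2:2]`, C5 carries the ester group and the methylthio group and is joined by a double bond to the methylene end, C2. The three atoms C6, N8 and O4 of one molecule therefore span the two atoms C2 and C5 of the other. In `COC(=O)[C@@:5]1(SC)[O:4][N:8]=[C:6](Cl)[CH2:2]1` a ring of five atoms stands closed: C5 is bonded to O4 and C2, and C6 is bonded to C2 and, by a double bond, to N8. C5 keeps its ester and methylthio groups and now has four different neighbours, and C6 keeps its chlorine.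

Two bonds form, C6-C2 and O4-C5. C6-N8 drops to a double bond, and C2-C5 drops to a single bond.

The step drawn here, read from left to right, is a 1,3-dipolar cycloaddition of a nitrile oxide to an alkene.

That leaves three questions. Where on the path does the transition state lie, and how high is it? Do C6-C2 and O4-C5 change together or one after the other? And what is the energy of the whole step?

For the numbers, energies are given in electronic energy at B3LYP-D3(BJ)/def2-SVP in the gas phase, unless something else is named, and a barrier is counted from the complex of the two partners. For the bonds, charges are IAO charges and bond orders are Wiberg bond orders in the IAO basis.

Take the transition state. The transition state lies at 18% of the stretch of the path in which the bonds change. The two pairs of atoms that are to be joined are the thing to look at in the molecule there: at 18% of the stretch of the path in which the bonds change the electronic energy at B3LYP-D3(BJ)/def2-SVP in the gas phase is 6.2 kcal/mol above the complex of the two partners, with C6-C2 at 2.25 Å (bond order 0.24), O4-C5 at 2.72 Å (0.10). For the climb to this saddle point the calculation gives a barrier of 6.2 kcal/mol in electronic energy above the complex of the two partners at B3LYP-D3(BJ)/def2-SVP in the gas phase. Beside it stands a barrier of 10.0 kcal/mol in electronic energy above the complex of the two partners at ωB97M-V/def2-TZVP//B3LYP-D3(BJ)/def2-SVP in the gas phase. Judged by how far the bond changes have come, the transition state is early.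

Now the sequence of the two new bonds. In the calculation, along the path C6-C2 changes before O4-C5. Each of them has its own place on the path: C6-C2 is half changed at 32% of the stretch of the path in which the bonds change, while O4-C5 is half changed at 67% of that stretch. For the path as a whole, along the path the bonds change in one stage.

The same two pairs of ring atoms, C6 with C2 and O4 with C5, are the ones to look at once more: at 98% of the stretch of the path in which the bonds change the electronic energy at B3LYP-D3(BJ)/def2-SVP in the gas phase is 36.9 kcal/mol below the complex of the two partners, with C6-C2 at 1.51 Å (bond order 0.98), O4-C5 at 1.61 Å (0.80).

At 98% of that stretch the path is not yet at its end: the energy there lies 5.9 kcal/mol above the minimum at the product end of the path.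

For the whole step the calculation gives a reaction energy in electronic energy between the minima at the two ends of the path at B3LYP-D3(BJ)/def2-SVP in the gas phase that comes to -42.8 kcal/mol. B3LYP-D3(BJ)/def2-SVP puts this step's reaction energy too high: on the same geometries ωB97M-V/def2-TZVP gives -53.2 kcal/mol.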